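`O=[CH:4][CH3:8].C[CH:3]=[O:6]`

Student: How high is the barrier when one acetaldehyde hands two hydrogens to another, and what does the transition state look like?

Tutor: Let me begin with a forecaster who saw only the drawn structures. The forecaster thought at once of a double hydrogen transfer inside a ring of six reacting atoms. It reasoned that moving two hydrogens in a single event should be costly. The forecaster argued that both breaking bonds would be stretched while the new bonds would be only partly made. It thought that bending the molecules into the ring should add a further penalty. The forecaster held that the methyl group on C3 would make that carbon slightly less willing to accept a hydride-like hydrogen, so the barrier was expected to go up a little further. The forecaster judged the step to be uphill, and it concluded that the transition state should therefore look like the products. For the formyl bond C4-H4 it expected a long distance, with H4 expected to be travelling toward C3. The forecaster reasoned that C8-H8 should be stretched somewhat less, since it pictured the proton's path to oxygen as the shorter one.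

Now the structures themselves. Both molecules are the same compound, and we need names for them: partner A is `CC=O`, which bears C4, H8, H4 and C8, and partner B is `CC=O`, which bears C3 and O6. The whole change reads `O=[CH:4][CH3:8].C[CH:3]=[O:6]>>O=[C:4]=[CH2:8].C[CH2:3][OH:6]`. Two bonds form and two bonds break as drawn. H4-C3 forms and H8-O6 forms. C4-H4 breaks and C8-H8 breaks. The products are `C=C=O` and `CCO`.

Next, the geometry of the saddle point. The calculation gives lengths of 1.24 Å for H4-C3 and 1.29 Å for H8-O6 and 1.56 Å for C4-H4 and 1.30 Å for C8-H8 at the transition state. For reference, the two bonds to be broken start as C4-H4 measuring 1.12 Å at the reactant end of the path and C8-H8 measuring 1.11 Å.

To say how far each bond has changed, we need a convention: the charges are IAO charges and the bond orders are of Wiberg's kind, in the IAO basis, at B3LYP-D3(BJ)/def2-SVP. On that footing, C4-H4 has covered 69% of the way to its product bond order at the transition state, and C8-H8 has covered 43% of the way to its product bond order. For the two new bonds, H4-C3 has covered 68% of the way to its product bond order, and H8-O6 has covered 43% of the way to its product bond order. Over the set, on average the four forming and breaking bonds stand at 56% of their change in bond order. The calculation also gives a synchronicity of 0.84 at the transition state, and the path runs in one stage.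

The hydrogens carry charge across with them: partner A has given up 0.35 e of charge at the transition state.

Then the energies, which also need a convention: what follows is electronic energy at M06-2X/def2-TZVP on geometries from B3LYP-D3(BJ)/def2-SVP in the gas phase wherever nothing else is named, with each barrier counted from the separated molecules. The calculation gives a 51.7 kcal/mol barrier in electronic energy above the separated molecules at M06-2X/def2-TZVP//B3LYP-D3(BJ)/def2-SVP in the gas phase. For the two sides it gives a reaction energy of 9.0 kcal/mol in electronic energy between the separate, relaxed molecules of the two sides at M06-2X/def2-TZVP//B3LYP-D3(BJ)/def2-SVP in the gas phase. The cost of reshaping the two molecules can be split, and the electronic distortion energy of partner B at B3LYP-D3(BJ)/def2-SVP in the gas phase, 22.0 kcal/mol, is smaller than that of partner A, 62.0 kcal/mol. Set against this is an electronic interaction energy of -39.7 kcal/mol between the two distorted partners at the transition state at B3LYP-D3(BJ)/def2-SVP in the gas phase.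

That leaves the guesses, one at a time. On the height of the climb: the blind forecast of 58.0 kcal/mol for the barrier in electronic energy above the separated molecules at M06-2X/def2-TZVP//B3LYP-D3(BJ)/def2-SVP in the gas phase came out 6.3 kcal/mol too high. On the formyl bond: the blind forecast of 1.48 Å for C4-H4 at the transition state came out 0.08 Å too short, which counts as a hit. On the methyl bond: the forecast of 1.40 Å for C8-H8 came out 0.10 Å too long, which counts as a hit. On where the saddle point lies along the path: the blind forecast that the transition state would be late does not hold: the saddle point is central.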